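`CC(=O)[N-:3]/[N+:4](C)=[N:5]/C.C/[CH:6]=[CH:1]/OC(F)(F)F>>CC(=O)[N:3]1[N:4](C)[N:5](C)[C@@H:1](OC(F)(F)F)[C@@H:6]1C`

`CC(=O)[N-:3]/[N+:4](C)=[N:5]/C.CO/[CH:1]=[CH:6]/C>>CO[C@H:1]1[N:5](C)[N:4](C)[N:3](C(C)=O)[C@@H:6]1C`

The two reactions drawn here belong to one class: read from left to right, each is a 1,3-dipolar cycloaddition of an azimine to an alkene.

What stays the same in both: the azimine, a chain of three nitrogens, N3, N4 and N5. N3 carries an acetyl group and the formal minus charge. N4, the middle atom, carries a methyl group and the formal plus charge. N5 carries a methyl group and is drawn double-bonded to N4. The alkene also keeps its frame: C6 bears a methyl group, C1 bears an oxygen-linked group, and the two groups are drawn trans across the double bond between C1 and C6.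

Both the trifluoromethoxy member and the methoxy member make the same two new bonds: N5-C1 forms and N3-C6 forms. N5-N4 drops to a single bond, and C1-C6 drops to a single bond. No bond is drawn as breaking outright.

The one changed group sits directly on C1, a reacting atom, and is bound to it through oxygen. In the trifluoromethoxy member, the carbon on that oxygen carries three fluorines; in the methoxy member, it carries three hydrogens.

Each product is a neutral five-membered ring of N3, N4, N5, C1 and C6, with the three nitrogens in a row. The acetyl group stays on N3, methyl groups stay on N4, N5 and C6, and the changed group stays on C1.

Two barriers that lie 1.0 kcal/mol or less apart count as too close to call; all barriers here come from one level, B3LYP-D3(BJ)/def2-SVP, in the gas phase; for either member a barrier is the height above the separated molecules; each structure is optimised at B3LYP-D3(BJ)/def2-SVP, and the harmonic frequencies are computed on it at the same level; 298.15 K and 1 atm, ideal gas, are the conditions of the free energies; the free energy, unlike the electronic energy, counts that two separate molecules give up free motion to reach one saddle point. The members are compared by their exo transition states, and the endo ones are left out. Endo and exo go by the alkene's methyl group here, and not by its ether group.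

For the trifluoromethoxy member the barrier in electronic energy is 4.7 kcal/mol, for the methoxy member it is 9.1 kcal/mol; between the two lies a gap of 4.4 kcal/mol, the trifluoromethoxy member being the lower.

The barriers in free energy are 20.8 kcal/mol for the trifluoromethoxy member and 24.6 kcal/mol for the methoxy member; the gap is 3.8 kcal/mol, and the lower barrier is the trifluoromethoxy member's.

From electronic energy to free energy the trifluoromethoxy member's barrier moves by +16.1 kcal/mol and the methoxy member's by +15.5 kcal/mol; the gap, the methoxy member's barrier less the trifluoromethoxy member's, goes from +4.4 kcal/mol to +3.8 kcal/mol: a move of 0.6 kcal/mol.

Taking the counted pairs of the class together, 189 pairs of 162 reactions, 15.6 kcal/mol is the median size of a barrier's move and 0.5 kcal/mol that of a gap's; eight of ten gaps move by 1.0 kcal/mol or less; of the 117 pairs whose gap is called in electronic energy, the order in free energy is the same in 98, the reverse in none and too close to call in 19; this pair is among those counted.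

With a further pair of the class in view, take the gap in electronic energy as the estimate of the gap in free energy, usually to within 1.0 kcal/mol; a single barrier is another matter: its median move, 15.6 kcal/mol, is at least twice the gap's, 0.5 kcal/mol; none of these numbers says how accurate the harmonic treatment is.

This pair's own move of the gap, 0.6 kcal/mol, lies within the 1.0 kcal/mol that covers eight cases of ten; the order of the two holds, with the trifluoromethoxy member the lower in electronic energy as in free energy.

How often such an estimate holds was counted on some computed cases of the class; for further cases it may hold less often.

Outside that comparison, on the same geometries, the more reliable ωB97M-V/def2-TZVP gives electronic barriers of 12.1 kcal/mol for the trifluoromethoxy member and 16.6 kcal/mol for the methoxy member.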